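Which bonds have to be made and broken in `O=c1o[cH:9][cH:1][cH:4][c:8]1F.c1coc([C:3]#[CH:6])n1>>O=C1O[C@@H:9]2[CH:1]=[CH:4][C@@:8]1(F)[CH:6]=[C:3]2c1ncco1`?

The step drawn here, read from left to right, is a Diels-Alder reaction of a 2-pyrone with an alkyne.

Two bonds have to be made, C8-C6 and C9-C3, and no bond of the drawing breaks. The pyrone is a six-membered ring of five carbons and one oxygen, with a carbonyl group beside that oxygen. Its four remaining ring carbons run C9, C1, C4, C8: C9 is bonded to the ring oxygen and bears a hydrogen, C8 is bonded to the carbonyl carbon and bears a fluorine, and C1 and C4 each bear a hydrogen. The other molecule is a terminal alkyne: C6 bears a hydrogen, and C3 bears an oxazole ring through the ring carbon that lies between its oxygen and its nitrogen. C8-C6 joins the fluorine-bearing carbon to the hydrogen-bearing end of the alkyne, and C9-C3 joins the carbon beside the ring oxygen to the end that bears the oxazole. C1-C9 and C8-C4, the double bonds of the pyrone as drawn, each drop to a single bond, and C4-C1 rises to a double bond. C6-C3, a triple bond in the alkyne, is a double bond in the product. The product is bicyclic, with C8 and C9 as its bridgeheads and three bridges between them: the ester group, the pair C1 and C4, and the pair C6 and C3.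

The level is B3LYP-D3(BJ)/def2-SVP throughout, and the kind of energy is electronic; the structures are the gas-phase ones throughout, and a solvent model is laid on them in single-point calculations; the zero of every barrier is the separated molecules. In the gas phase this step's barrier is 12.9 kcal/mol; in a conductor-like polarizable continuum model of acetonitrile it is 16.0 kcal/mol, and the shift is +3.1 kcal/mol. Among the steps counted for the class, 389 in all, the shifts centre on a median of +1.3 kcal/mol, with eight of ten inside +0.4 kcal/mol to +2.2 kcal/mol; this step belongs to those counted and lies above that span. Turning to a further step of this class, the estimate of the barrier in the conductor-like model of acetonitrile is the value in the gas phase plus 1.3 kcal/mol, in most cases within 0.9 kcal/mol (so far does the span reach from its median); the margin speaks of the shift alone and leaves open whether the continuum model is right; more than half of the median shift is margin here (0.9 kcal/mol of 1.3 kcal/mol): the direction carries to a further step, the size much less so. This step's barrier by the rule is 12.9 kcal/mol plus 1.3 kcal/mol, which is 14.2 kcal/mol; in the conductor-like model of acetonitrile the calculation finds 16.0 kcal/mol; the gap, 1.8 kcal/mol, lies outside the margin; with nothing added the gap would be 3.1 kcal/mol.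

How often such an estimate holds was counted on some computed cases of the class; for further cases it may hold less often.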